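`C/[C:2](O)=[C:5](/N)[C:4](N)=[O:6]`

The bonds C2-O6, C5-C2, C4-C5 and C4-O6 are the ones to be made and unmade in `C/[C:2](O)=[C:5](/N)[C:4](N)=[O:6]>>C[C:2]1(O)[O:6][C:4](N)=[C:5]1N`. A carbon-oxygen bond forms, a carbon-carbon single bond becomes a double bond, a carbon-carbon double bond becomes a single bond and a carbon-oxygen double bond becomes a single bond: this step and the other members of its class, steps that start from one molecule, taken from a public data set and computed anew, share this pattern of bonds. Membership goes by the changing bonds and by which of them share an atom, not by what else the molecule bears; the largest member has 9 non-hydrogen atoms. The reactant `C/[C:2](O)=[C:5](/N)[C:4](N)=[O:6]` is an open-chain primary amide. Its carbonyl carbon C4 carries an amino group and is double-bonded to O6. Its neighbour C5 carries a second amino group and is double-bonded to C2, and C2 carries a methyl group and a hydroxyl group, an enol unit standing next to the amide. Along the chain, C4 and C5 lie between O6 and C2. C2-O6 forms, joining the carbonyl oxygen to the carbon that bears the hydroxyl group. C5-C2 drops to a single bond, C4-O6 drops to a single bond, and C4-C5 rises to a double bond. The product `C[C:2]1(O)[O:6][C:4](N)=[C:5]1N` contains a new four-membered ring of one oxygen and three carbons. In it, C2 has four single bonds, to the methyl carbon, the hydroxyl oxygen, O6 and C5. O6 is now a ring oxygen with two single bonds, to C2 and C4. C4 and C5 each bear an amino group and share the ring double bond. Both barriers are electronic energies in the gas phase, counted from the minimum at the reactant end of the path, on geometries from B3LYP-D3(BJ)/def2-SVP. +0.4 kcal/mol: by so much this step's barrier moves from B3LYP/def2-SVP, 48.0 kcal/mol, to B3LYP-D3(BJ)/def2-SVP, 48.4 kcal/mol. The 123 steps of its class computed alike show +0.3 kcal/mol in the median for that change, eight of ten between -0.2 kcal/mol and +0.7 kcal/mol: this step lies inside that span. The class's median move is small, +0.3 kcal/mol, so it is the allowance that counts; the barrier at B3LYP-D3(BJ)/def2-SVP of a next step computed alike is estimated by its barrier at B3LYP/def2-SVP with the class's median added, give or take 0.5 kcal/mol: the sum lay that near in eight of ten or more of the steps counted. This step's own two misses: 0.4 kcal/mol with nothing added, 0.1 kcal/mol with the median added (48.3 kcal/mol against 48.4 kcal/mol); the second is within the allowance. This step is one of the 123 steps counted.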